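`CNC(=O)[CH2:9][CH2:1][O:8][C:5](SC)=[S:3]>>CNC(=O)[CH:9]=[CH2:1].CS[C:5](=[O:8])[SH:3]`

`CS[C:5](=[S:3])[O:8][CH2:1][CH2:9]CC#N>>CS[C:5]([SH:3])=[O:8].N#CC[CH:9]=[CH2:1]`

As drawn, from left to right, either reaction is a Chugaev elimination.

The one change between the two structures is the group on C9, a reacting atom that loses its bond to H9. In the methylcarbamoyl member, C9 carries the methylcarbamoyl group directly: the amide carbonyl carbon is bonded to C9, and the amide nitrogen bears a methyl group. In the cyanomethyl member, C9 carries a methylene carbon, and that methylene holds the cyano group. The rest of the two reactants is the same xanthate ester: C5 holds S3 by a double bond, a methylthio group and O8, and O8 is joined to C1, a methylene bonded to C9. In both reactions the H9-S3 bond forms, the H9-C9 bond breaks and the C1-O8 bond breaks. In the same step C9-C1 rises to a double bond, O8-C5 rises to a double bond and C5-S3 drops to a single bond. H9, S3, C5, O8, C1 and C9 form a ring of six atoms at the transition state. Both reactions give one shared product, in which C5 holds O8 by a double bond, the methylthio group and S3, with the former H9 now on S3. The alkene is the methyl amide of acrylic acid from the methylcarbamoyl member and allyl cyanide from the cyanomethyl member.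

Every barrier below is an electronic energy in the gas phase; for either member a barrier is the height above the reactant at its lowest located minimum; a gap is called only where it is larger than 1.0 kcal/mol; the geometries come from B3LYP-D3(BJ)/def2-SVP for both levels.

At M06-2X/def2-TZVP one finds a barrier of 45.1 kcal/mol for the methylcarbamoyl member and of 47.8 kcal/mol for the cyanomethyl member; the methylcarbamoyl member's is the lower by 2.7 kcal/mol.

At ωB97M-V/def2-TZVP, the methylcarbamoyl member has a barrier of 43.0 kcal/mol and the cyanomethyl member one of 46.1 kcal/mol: the two lie 3.1 kcal/mol apart, and the methylcarbamoyl member has the lower barrier.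

Between M06-2X/def2-TZVP and ωB97M-V/def2-TZVP the two barriers move by -2.1 kcal/mol (the methylcarbamoyl member) and -1.7 kcal/mol (the cyanomethyl member); the cyanomethyl member's barrier less the methylcarbamoyl member's makes a gap of +2.7 kcal/mol before the change and of +3.1 kcal/mol after, a move of 0.4 kcal/mol.

Among 74 counted pairs that 90 reactions of the class form, a single barrier moves by a median of 1.7 kcal/mol, the gap of a pair by a median of 0.3 kcal/mol, signs left aside; eight of ten gaps keep within 0.5 kcal/mol; among the 55 pairs with a called gap at M06-2X/def2-TZVP the order is the same at ωB97M-V/def2-TZVP for 51, the other way round for none and too close to call for 4; this pair is among those counted.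

For a further pair of this class, the gap at M06-2X/def2-TZVP stands for the gap at ωB97M-V/def2-TZVP, give or take 0.5 kcal/mol in eight cases of ten; a barrier by itself moves by 1.7 kcal/mol in the median, at least twice as far as a gap (0.3 kcal/mol); the 0.5 kcal/mol comes from the spread of the gaps' moves and holds nothing of the error of either level.

This pair's gap moves by 0.4 kcal/mol, within the 0.5 kcal/mol that eight of ten keep; the order of the two holds, with the methylcarbamoyl member the lower at M06-2X/def2-TZVP as at ωB97M-V/def2-TZVP.

How often such an estimate holds was counted on some computed cases of the class; for further cases it may hold less often.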